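`C[c:4]1nc[cH:9][n:2][n:6]1.CS[C:8]#[CH:5]`

A methyl group sits on C4 of `C[c:4]1nc[cH:9][n:2][n:6]1`, and C4 is bonded to N6 and to a further ring nitrogen. N6 is bonded to N2, and N2 to C9, which carries a hydrogen. In `[CH:5]#[C:8]SC` a methylthio group sits on C8 of the triple bond, and C5 at its other end carries a hydrogen. The step as drawn is `C[c:4]1nc[cH:9][n:2][n:6]1.CS[C:8]#[CH:5]>>CS[c:8]1[c:4](C)nc[cH:9][cH:5]1.[N:2]#[N:6]`. Two bonds form and two break: C4-C8 and C9-C5 are the new bonds, while C4-N6 and N2-C9 are lost. N2 and N6 leave as dinitrogen, and the new ring carries the methylthio group on C8, next to the methyl group on C4.

The step drawn here, read from left to right, is a Diels-Alder reaction of a triazine or pyridazine with an alkyne in which dinitrogen leaves in the same kinetic step. From the saddle point the path followed at this level leads down to the aromatic ring and dinitrogen and passes the bicyclic adduct's geometry without stopping at a minimum.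

What, then, is the barrier of this step? Which number belongs to which kind of energy? And what becomes of the height when the geometries stay and the level of theory changes?

For the height itself, what follows is electronic energy at ωB97M-V/def2-TZVP on geometries from B3LYP-D3(BJ)/def2-SVP in the gas phase wherever nothing else is named, with each barrier counted from the separated molecules. The saddle point comes with a barrier of 23.0 kcal/mol in electronic energy above the separated molecules at ωB97M-V/def2-TZVP//B3LYP-D3(BJ)/def2-SVP in the gas phase.

Zero-point energy is the first addition to the bare electronic energy. Including it, the saddle point has a barrier of 23.9 kcal/mol in electronic energy with zero-point energy above the separated molecules at ωB97M-V/def2-TZVP//B3LYP-D3(BJ)/def2-SVP in the gas phase. At B3LYP-D3(BJ)/def2-SVP in the gas phase, electronic energy with zero-point energy in place of electronic energy moves the barrier, counted from the separated molecules, by 0.9 kcal/mol, which counts as about the same.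

Enthalpy is the next kind of energy. The calculation places the saddle point at a barrier of 23.2 kcal/mol in enthalpy above the separated molecules at ωB97M-V/def2-TZVP//B3LYP-D3(BJ)/def2-SVP in the gas phase. At B3LYP-D3(BJ)/def2-SVP in the gas phase, enthalpy in place of electronic energy moves the barrier, counted from the separated molecules, by 0.2 kcal/mol, which counts as about the same.

The free energy of activation is the free energy of the saddle point minus that of the separated reactants in their standard state. The first such barrier is a barrier of 37.2 kcal/mol in free energy (harmonic, 1 atm) above the separated molecules at ωB97M-V/def2-TZVP//B3LYP-D3(BJ)/def2-SVP in the gas phase. At B3LYP-D3(BJ)/def2-SVP in the gas phase, free energy (harmonic, 1 atm) in place of electronic energy raises the barrier, counted from the separated molecules, by 14.2 kcal/mol.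

The treatment of low modes is the next variable. It brings a barrier of 37.4 kcal/mol in free energy (low modes after Grimme, 1 atm) above the separated molecules at ωB97M-V/def2-TZVP//B3LYP-D3(BJ)/def2-SVP in the gas phase. At B3LYP-D3(BJ)/def2-SVP in the gas phase, free energy (low modes after Grimme, 1 atm) in place of electronic energy raises the barrier, counted from the separated molecules, by 14.4 kcal/mol.

The standard state is the last variable of this kind. Its change brings a barrier of 35.3 kcal/mol in free energy (harmonic, 1 M) above the separated molecules at ωB97M-V/def2-TZVP//B3LYP-D3(BJ)/def2-SVP in the gas phase. At B3LYP-D3(BJ)/def2-SVP in the gas phase, free energy (harmonic, 1 M) in place of electronic energy raises the barrier, counted from the separated molecules, by 12.3 kcal/mol. The companion value is a barrier of 35.5 kcal/mol in free energy (low modes after Grimme, 1 M) above the separated molecules at ωB97M-V/def2-TZVP//B3LYP-D3(BJ)/def2-SVP in the gas phase. At B3LYP-D3(BJ)/def2-SVP in the gas phase, free energy (low modes after Grimme, 1 M) in place of electronic energy raises the barrier, counted from the separated molecules, by 12.5 kcal/mol.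

The level of theory is the remaining variable. Keeping the structures of the saddle point and of the minima on both sides as B3LYP-D3(BJ)/def2-SVP gave them, the barrier in electronic energy above the separated molecules in the gas phase is 18.8 kcal/mol at B3LYP-D3(BJ)/def2-SVP, 27.5 kcal/mol at B3LYP/6-31G(d), 20.2 kcal/mol at M06-2X/6-31G(d) and 23.0 kcal/mol at ωB97M-V/def2-TZVP. Against the geometry's own level, from B3LYP-D3(BJ)/def2-SVP to B3LYP/6-31G(d)//B3LYP-D3(BJ)/def2-SVP the barrier, counted from the separated molecules, rises by 8.7 kcal/mol; both barriers are in electronic energy in the gas phase. The second comparison runs the same way: from B3LYP-D3(BJ)/def2-SVP to M06-2X/6-31G(d)//B3LYP-D3(BJ)/def2-SVP the barrier, counted from the separated molecules, rises by 1.4 kcal/mol; both barriers are in electronic energy in the gas phase.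

The step has a reaction energy of -94.0 kcal/mol in electronic energy between the minima at the two ends of the path at B3LYP-D3(BJ)/def2-SVP in the gas phase. It also shows a reaction energy of -97.0 kcal/mol in electronic energy between the minima at the two ends of the path at ωB97M-V/def2-TZVP//B3LYP-D3(BJ)/def2-SVP in the gas phase.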